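I start with what the forecaster could see: the drawn structures, the bonds that change, the level and the medium. It could see no number from the calculation. So I do the same and read the drawing before anything else.

`[CH:7]#[N+:2][NH-:6].c1coc([C:4]#[CH:5])c1>>c1coc(-[c:4]2[cH:7][n:2][nH:6][cH:5]2)c1`

As drawn, from left to right, this step is a 1,3-dipolar cycloaddition of a nitrile imine to an alkyne.

Partner A is `[CH:7]#[N+:2][NH-:6]`, which bears N2, N6 and C7, and partner B is `[CH:5]#[C:4]c1ccco1`, which bears C4 and C5.

I read partner A as a chain of three heavy atoms, with N2 in the middle. N2 carries the formal positive charge. N6, at one end, carries the formal negative charge and one hydrogen. C7, at the other end, carries one hydrogen and is drawn triply bonded to N2. In partner B, C4 bears the furan ring and C5 is the terminal alkyne carbon. The new bonds are C7-C4 and N6-C5. A ring of five atoms closes, and the furan ring ends up as a substituent on C4. The furan ring itself takes no part in the bonds that change.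

That is all the drawing offers. Now the forecaster's reasoning. The forecaster reasoned that a reactive, high-energy dipole should meet the alkyne readily. It thought that joining C7 to the substituted carbon C4 would be the less favourable pairing, and it expected that to add to the barrier. The forecaster argued that C7 was the better nucleophile, and it expected a shorter contact at C7-C4 than at N6-C5. The forecaster expected a strongly exothermic step, and it reasoned that this would place the transition state early.

I take the geometry now, then the bonds, then the energy. The calculation locates a saddle point with a single imaginary frequency of 364i cm-1. I look at what moves in that mode. C7-C4 makes up 60% of the stretching of the two forming bonds in the imaginary mode, and N6-C5 makes up 40% of the stretching of the two forming bonds in the imaginary mode.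

On to the carbon end of the dipole. The optimised structure has C7-C4 measuring 2.38 Å at the transition state. The forecast of 2.20 Å for C7-C4 proved 0.18 Å too short.

The nitrogen end comes next. There the structure shows N6-C5 measuring 2.38 Å. The forecast of 2.48 Å for N6-C5 proved 0.10 Å too long, which counts as a hit.

For scale, I note the finished ring, with C7-C4 measuring 1.43 Å at the product end of the path and N6-C5 measuring 1.36 Å.

How far has each new bond come? The charges are IAO charges and the bond orders are of Wiberg's kind, in the IAO basis, at B3LYP-D3(BJ)/def2-SVP. The saddle point carries a bond order of 0.21 for C7-C4 at the transition state and a bond order of 0.21 for N6-C5. Inside the partners I find a bond order of 1.48 for N2-N6, a bond order of 2.18 for C7-N2 and a bond order of 2.54 for C4-C5. The two forming bonds have made 16% of their change in bond order on average. At the transition state, N6-C5 and C7-C4 are about equally far along, with a synchronicity of 0.99 at the transition state. Along the path the bonds change in one stage.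

Where on the path does that put the saddle point? The blind forecast that the transition state would be early holds: this is an early transition state.

Some charge moves as well. Partner A has given up 0.07 e of charge at the transition state, and partner B has taken up 0.07 e of charge at the transition state. I check the frontier orbitals of the two partners too. The gap from the HOMO of partner A to the LUMO of partner B at B3LYP-D3(BJ)/def2-SVP, 5.7 eV, and the gap from the HOMO of partner B to the LUMO of partner A at B3LYP-D3(BJ)/def2-SVP, 5.5 eV, are about the same.

Energies remain. Unless something else is named, an energy here is an electronic energy at ωB97M-V/def2-TZVP on geometries from B3LYP-D3(BJ)/def2-SVP in the gas phase and a barrier is counted from the complex of the two partners. I begin with what it costs to bend each partner into its shape at the saddle point. The electronic distortion energy of partner B at B3LYP-D3(BJ)/def2-SVP in the gas phase, 6.4 kcal/mol, is smaller than that of partner A, 9.4 kcal/mol. Against that cost stands an electronic interaction energy of -10.9 kcal/mol between the two distorted partners at the transition state at B3LYP-D3(BJ)/def2-SVP in the gas phase. The whole step carries a -108.0 kcal/mol reaction energy in electronic energy between the minima at the two ends of the path at ωB97M-V/def2-TZVP//B3LYP-D3(BJ)/def2-SVP in the gas phase.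

Now the height of the saddle point itself. The barrier in electronic energy above the complex of the two partners in the gas phase, always with the saddle point and the minima on both sides as optimised at B3LYP-D3(BJ)/def2-SVP, comes to 11.1 kcal/mol at B3LYP-D3(BJ)/def2-SVP, 11.6 kcal/mol at B3LYP/6-31G(d), 10.1 kcal/mol at PBE0-D3(BJ)/def2-TZVP, 12.8 kcal/mol at ωB97X-D/def2-SVP and 11.8 kcal/mol at ωB97M-V/def2-TZVP. The blind forecast of 13.0 kcal/mol for the barrier in electronic energy above the complex of the two partners at ωB97M-V/def2-TZVP//B3LYP-D3(BJ)/def2-SVP in the gas phase proved 1.2 kcal/mol too high, which counts as a hit.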